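`[Pd+:3]<-1<-2(<-[CH2:5]=[CH:2]1C(=O)OC)([c:1]1c(cccc1)OC(=O)c1noc(-c3cccc(C)c3)c1)<-[P:6](CC[P:4]2(C(C)C)C(C)C)(C(C)C)C(C)C>>[Pd+:3]<-1<-2<-3([C@H:2](C(OC)=O)[CH2:5][c:1]24c(ccc[cH]34)OC(c2cc(-c3cccc(c3)C)on2)=O)<-[P:6](CC[P:4]1(C(C)C)C(C)C)(C(C)C)C(C)C`

From one end of the start, a methylphenyl group sits on an isoxazole ring, whose ester carbonyl leads through an oxygen to an aryl ring, and the ring carbon beside that oxygen, C1, is bonded to Pd3. An arrow in the drawing shows a ligand atom that lends electrons to the metal, and neighbouring carbons with arrows are held side-on as one unit. The ligands of Pd3 at the start include bis(diisopropylphosphino)ethane. Methyl acrylate sits on Pd3 side-on through C2 and C5. The whole carries one positive charge, and the counterion was left out. The drawing shows an insertion of an alkene into a bond between cationic palladium and an aryl carbon. In the drawing C1-C5 forms while Pd3-C5 breaks and Pd3-C1 loosens. Behind geometries and energies stands OrbMol v2, which is a neural network potential. At the start C1 stands across Pd3 from P6, at the end C2 from P4; forms with the ligands rearranged were not examined. The alkene starts near the plane of the other ligands, so no turn from an upright form is in the barrier. The ring that moved stays on Pd3 at the end, side-on through C1 and its neighbour.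

The forecaster saw the drawing, the kind of step, the method and a note on the starting form, and no number. The forecaster judged the chelating diphosphine strongly donating and bulky, with a tight bite that left room only for the aryl and the alkene. It took the cationic metal to hold the acrylate fairly weakly and to polarise the alkene, and it sent the aryl to the terminal carbon C5, the electrophilic end, leaving the metal on C2 beside the ester. It counted little rotation penalty in the barrier, yet weighed the ortho acyloxy group and the isopropyl groups crowding the migrating atoms, and settled on a moderate barrier. It pictured a saddle point fairly early to central for a cation, with the aryl ipso carbon still bonding to the metal as it migrated and Pd3-C1 only modestly stretched. It reckoned the step exothermic, with a carbon-carbon pi bond traded for a sigma bond and a side-on arene contact stabilising the unsaturated cation, offset in part by a weaker donor alkyl and an arene contact weaker than a true ligand.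

At the transition state C1-C5 comes to 2.02 Å; it is 2.69 Å before the step and 1.52 Å after the step. On C1-C5 in the transition structure the forecaster named 2.05 Å, which is 0.03 Å too long. Before the step Pd3-C1 is 2.06 Å, at the transition state 2.15 Å. The guess for Pd3-C1 in the transition structure, 2.16 Å, proved 0.01 Å too long. Pd3-C5 passes from 2.36 Å before the step to 2.35 Å at the saddle point and to 2.75 Å after the step. At the saddle point Pd3-C2 is 2.15 Å, after the step 2.10 Å. Pd3-P6 is 2.38 Å before the step, 2.30 Å in the transition state and 2.24 Å after the step. At the saddle point Pd3-P4 reads 2.32 Å; it is 2.28 Å before the step and 2.38 Å after the step. The angle P6-Pd3-P4 is 84° before the step, 84° at the transition state and 86° after the step. OrbMol v2 aims to copy ωB97M-V/def2-TZVPD; a small network trained at this level on similar steps corrected the electronic energies. C2-C5 passes from 1.36 Å through 1.42 Å at the saddle to 1.53 Å. Gas-phase electronic energy is meant, counted from the first minimum, save where noted. This step has an activation barrier of 8.5 kcal/mol in electronic energy. A single initial conformer underlies the barrier. For the barrier in electronic energy the guess was 14.0 kcal/mol, 5.5 kcal/mol too high. The step also carries a return barrier of 21.2 kcal/mol in electronic energy. The calculation gives a free energy barrier of 8.0 kcal/mol at 298 K and one atmosphere (Grimme's treatment of low modes). Thermal terms come from the uncorrected potential. In free energy at 298 K the end lies at -12.2 kcal/mol against the start. The second minimum sits 12.7 kcal/mol below the first in electronic energy. For the end minus the start in electronic energy the forecast came to -15.0 kcal/mol, 2.3 kcal/mol too low.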